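On the left of the reaction stands `C[C:8](=[O:2])[C@@:9](O)([O-:1])[CH2:4]C#N`. Its two central carbons, C8 and C9, are joined to each other. C8 carries a methyl group and the carbonyl oxygen O2. Its neighbour C9 carries a hydroxyl group, the negatively charged oxygen O1 and the methylene carbon C4, and C4 bears the cyano group. C9 thus has four single bonds to its neighbours. The whole reaction as drawn is `C[C:8](=[O:2])[C@@:9](O)([O-:1])[CH2:4]C#N>>C[C@:8]([O-:2])([C:9](O)=[O:1])[CH2:4]C#N`.

As drawn, from left to right, this step is a 1,2-shift of a carbon group in the hydroxide adduct of an aliphatic 1,2-diketone, the migration step of the benzilic acid rearrangement.

On the right, C8 has four single bonds: to the methyl group, to O2, to C4 and to C9. C9 is now the carbon of a carboxylic acid group, with its hydroxyl group and a double bond to O1. The methyl, hydroxyl and cyano groups stay on the atoms that held them, and C8 and C9 stay joined. Both sides carry one negative charge, as drawn on O1 on the left and on O2 on the right. Comparing the two sides, the methylene carbon C4 has changed its partner: C4-C8 forms and C9-C4 breaks. In the same step O1-C9 rises to a double bond and C8-O2 drops to a single bond.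

Two conventions apply to the path. Energies are given in electronic energy at B3LYP-D3(BJ)/ma-def2-SVP (with p functions on hydrogen) in a conductor-like polarizable continuum model of water, unless something else is named, and a barrier is counted from the minimum at the reactant end of the path; the geometries were optimised in that medium too. By bond order is meant the Wiberg bond order in the IAO basis, by charge the IAO charge.

The atom to watch is C4, which carries the cyano group on both sides of the reaction. Take its two bonds, C4-C8 and C9-C4: at 25% of the stretch of the path in which the bonds change the electronic energy at B3LYP-D3(BJ)/ma-def2-SVP (with p functions on hydrogen) in a conductor-like polarizable continuum model of water is 11.9 kcal/mol above the minimum at the reactant end of the path, with C4-C8 at 2.49 Å (bond order 0.09), C9-C4 at 2.11 Å (0.39).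

Where does the transition state lie? The transition state lies at 27% of the stretch of the path in which the bonds change. Judged by how far the bond changes have come at the transition state, 36% on average (under 40% early, over 60% late), the transition state is early; the per cent of the stretch says where it lies on the way, which is another measure.

How high is the barrier at this transition state? The calculation gives an 11.9 kcal/mol barrier in electronic energy above the minimum at the reactant end of the path at B3LYP-D3(BJ)/ma-def2-SVP (with p functions on hydrogen) in a conductor-like polarizable continuum model of water. Beside it stands a 16.0 kcal/mol barrier in electronic energy above the minimum at the reactant end of the path at ωB97M-V/def2-TZVP//B3LYP-D3(BJ)/ma-def2-SVP (with p functions on hydrogen) in a conductor-like polarizable continuum model of water.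

Do C9-C4 and C4-C8 change together or one after the other? Along the path C4-C8 lags behind C9-C4. C9-C4 reaches half of its change at 22% of the stretch of the path in which the bonds change, and C4-C8 reaches half of its change at 76% of that stretch. At the transition state, C9-C4 is further along than C4-C8. The path runs in one stage.

Once more the atom to look at is C4, with C4-C8 and C9-C4: at 98% of the stretch of the path in which the bonds change the electronic energy at B3LYP-D3(BJ)/ma-def2-SVP (with p functions on hydrogen) in a conductor-like polarizable continuum model of water is 1.8 kcal/mol above the minimum at the reactant end of the path, with C4-C8 at 1.67 Å (bond order 0.81), C9-C4 at 2.47 Å (0.02).

At 98% of that stretch the path is not yet at its end: the energy there lies 6.0 kcal/mol above the minimum at the product end of the path. The step comes with a reaction energy of -4.2 kcal/mol in electronic energy between the minima at the two ends of the path at B3LYP-D3(BJ)/ma-def2-SVP (with p functions on hydrogen) in a conductor-like polarizable continuum model of water.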